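`C1CC1[C:4]#[N+:8][O-:7].CO/[CH:2]=[CH:3]/C=O`

Two bonds have to be made: C4-C3 forms and O7-C2 forms. No bond of the drawn structures breaks outright. C4-N8 is drawn triple in `C1CC1[C:4]#[N+:8][O-:7]` and double in the product. C3-C2 drops to a single bond.

What do the two molecules bring to this? The nitrile oxide `[O-:7][N+:8]#[C:4]C1CC1` carries a cyclopropyl group on C4, a formal positive charge on N8 and a formal negative charge on O7. The alkene `CO/[CH:2]=[CH:3]/C=O` carries a methoxy group on C2 and an aldehyde group on C3. The oxygen end of the three-atom unit therefore meets the carbon that bears the methoxy group, and C4 meets the carbon that bears the aldehyde.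

What comes out? The product is `CO[C@H:2]1[O:7][N:8]=[C:4](C2CC2)[C@@H:3]1C=O`, in which C2, O7, N8, C4 and C3 make up a five-membered ring, with the cyclopropyl, aldehyde and methoxy groups still attached where they were.

What does the saddle point look like? The reacting atoms form a ring of five atoms there, and the aldehyde's carbonyl group is s-trans to the reacting C3-C2 double bond. This geometry, like the minima on both sides, was optimised at B3LYP-D3(BJ)/def2-SVP in the gas phase; every other level is a single point on those structures.

How high is the barrier at the geometry's own level? A convention comes in here: energies are given in electronic energy at B3LYP-D3(BJ)/def2-SVP in the gas phase, unless something else is named, and a barrier is counted from the separated molecules. The calculation finds a 6.2 kcal/mol barrier in electronic energy above the separated molecules at B3LYP-D3(BJ)/def2-SVP in the gas phase. Across the whole step it yields a reaction energy in electronic energy between the separate, relaxed molecules of the two sides at B3LYP-D3(BJ)/def2-SVP in the gas phase that comes to -37.7 kcal/mol.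

What does the other basis set give with the name of the functional kept? The single points give a 4.9 kcal/mol barrier in electronic energy above the separated molecules at B3LYP-D3(BJ)/6-31G(d)//B3LYP-D3(BJ)/def2-SVP in the gas phase. As for the shift, set against B3LYP-D3(BJ)/def2-SVP, B3LYP-D3(BJ)/6-31G(d)//B3LYP-D3(BJ)/def2-SVP lowers the barrier, counted from the separated molecules, by 1.3 kcal/mol, both in electronic energy in the gas phase.

What comes with that basis set under another name? Here the computed value is a 9.5 kcal/mol barrier in electronic energy above the separated molecules at M06-2X/6-31G(d)//B3LYP-D3(BJ)/def2-SVP in the gas phase. Set against B3LYP-D3(BJ)/def2-SVP, M06-2X/6-31G(d)//B3LYP-D3(BJ)/def2-SVP raises the barrier, counted from the separated molecules, by 3.4 kcal/mol, both in electronic energy in the gas phase.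

And back with the basis set of the geometry? One such level leads to a 6.5 kcal/mol barrier in electronic energy above the separated molecules at PBE0-D3(BJ)/def2-SVP//B3LYP-D3(BJ)/def2-SVP in the gas phase. Set against B3LYP-D3(BJ)/def2-SVP, PBE0-D3(BJ)/def2-SVP//B3LYP-D3(BJ)/def2-SVP moves the barrier, counted from the separated molecules, by 0.4 kcal/mol, which counts as about the same, both in electronic energy in the gas phase.

What does the remaining level say of the same saddle point? It has a 9.9 kcal/mol barrier in electronic energy above the separated molecules at ωB97X-D/def2-SVP//B3LYP-D3(BJ)/def2-SVP in the gas phase. Set against B3LYP-D3(BJ)/def2-SVP, ωB97X-D/def2-SVP//B3LYP-D3(BJ)/def2-SVP raises the barrier, counted from the separated molecules, by 3.7 kcal/mol, both in electronic energy in the gas phase. Outside that comparison, for steps of this kind the more reliable ωB97M-V/def2-TZVP puts the reaction energy about 7 kcal/mol lower than B3LYP-D3(BJ)/def2-SVP does, which would make it about -45 kcal/mol for this step. ωB97M-V/def2-TZVP also gives this step a barrier of 10.0 kcal/mol, though it may overshoot there.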